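Exam question: which bonds are broken and which are made in `COC(=O)[C@H:8]1[CH2:6][C:4](=O)[O:1]1>>COC(=O)[CH:8]=[O:1].O=[C:4]=[CH2:6]`, and what stands on each side of the arrow?

C6-C8 and O1-C4 have to break, C6-C4 rises to a double bond, and C8-O1 rises to a double bond. As drawn, from left to right, this step is a [2+2] cycloreversion of a beta-lactone to a ketene and a carbonyl compound. The reactant `COC(=O)[C@H:8]1[CH2:6][C:4](=O)[O:1]1` is a four-membered lactone whose one substituent is a methyl ester group. In its ring, C8 is a stereocentre bearing one hydrogen, the ester group, C6 and O1. C6 is a methylene carbon joined to C8 and C4. C4 is the lactone carbonyl carbon, joined to C6 and O1. One product is the aldehyde `COC(=O)[CH:8]=[O:1]`, where C8 bears one hydrogen and the ester group and is no stereocentre. The other is ketene, `[CH2:6]=[C:4]=O`, where C4 stands between its carbonyl oxygen and the methylene end C6.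

Reaction energies are differences between the separate, relaxed molecules of the two sides; electronic energies in the gas phase are used throughout; the geometries come from B3LYP-D3(BJ)/def2-SVP and stay the same at both levels. This step's reaction energy is 33.9 kcal/mol at M06-2X/def2-TZVP and 34.8 kcal/mol at ωB97M-V/def2-TZVP: a shift of +0.9 kcal/mol. For this class (167 counted steps), the median shift is +1.6 kcal/mol, with eight of ten between +1.0 kcal/mol and +2.1 kcal/mol; among those counted, this step lies under that span. On a further step of the class, the estimate of the reaction energy at ωB97M-V/def2-TZVP is the value at M06-2X/def2-TZVP plus 1.6 kcal/mol, allowing 0.6 kcal/mol, that span's farthest reach from its median; the margin tells how well the one level can stand in for the other in this class, not how accurate either is. On this step: 33.9 kcal/mol plus 1.6 kcal/mol gives 35.5 kcal/mol; the value computed at ωB97M-V/def2-TZVP is 34.8 kcal/mol; the difference, 0.7 kcal/mol, is outside the margin.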